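In `CC[S:8]([CH2:7][CH3:1])=[N:2]C(=O)C(C)C` the sulfur S8 carries two ethyl groups and a double bond to the nitrogen N2. N2 carries one further group, an acyl group whose carbonyl carbon is joined to an isopropyl group. Neither S8 nor N2 has a hydrogen on it. The step with its labels is `CC[S:8]([CH2:7][CH3:1])=[N:2]C(=O)C(C)C>>[CH2:1]=[CH2:7].CC[S:8][NH:2]C(=O)C(C)C`.

As drawn, from left to right, this step is a syn elimination of a sulfilimine over five centres, the nitrogen taking the beta hydrogen, giving an alkene and a sulfenamide.

The reacting ethyl group is the one made of C7 and C1: C7 is the methylene carbon on S8, and C1 is the methyl carbon, which holds H1 and two further hydrogens. The bonds run in an unbroken chain from H1 through C1, C7 and S8 to N2, with H1 at one end and N2 at the other. H1-C1 breaks and H1-N2 forms, which moves H1 from carbon to nitrogen. C7-S8 breaks, which takes the two-carbon unit off the sulfur. C1-C7 rises to a double bond, and that unit leaves as ethene. In the sulfenamide, S8 now bears one ethyl group and a single bond to N2, and N2 bears the former H1 and the acyl group.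

B3LYP-D3(BJ)/def2-SVP for energies, geometries and harmonic frequencies alike, an ideal gas at 298.15 K and 1 atm; in this class one molecule passes through the saddle point, and barriers count from the reactant at its lowest located minimum. Three terms lead from the electronic barrier to the free energy of activation: zero-point energy, thermal enthalpy, and minus the temperature times the entropy, each as a change. This step has an electronic barrier of 24.9 kcal/mol; in free energy it stands at 20.2 kcal/mol: a correction of -4.7 kcal/mol. By itself the entropy term is -0.6 kcal/mol: on one molecule's way to the saddle point, translation and nearly all rotation stay as they were. Four in five of 95 counted steps of the class show a correction from -4.2 kcal/mol to -3.1 kcal/mol, median -3.6 kcal/mol; this step's correction lies under that range. To estimate a further step of this class, take 3.6 kcal/mol off its electronic barrier and expect to be within 0.6 kcal/mol, as for at least four in five counted steps. For this step the median correction gives 21.3 kcal/mol, the computed barrier 20.2 kcal/mol: a gap of 1.1 kcal/mol, outside the margin. On the same geometries the more reliable ωB97M-V/def2-TZVP gives this step an electronic barrier of 35.9 kcal/mol.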